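`Fc1ccc(C[C:9]#[CH:6])cc1.C1CO[BH:7]O1`

Start with what sits on each reacting atom. The alkyne carbon C6 stands at the very end of the chain and carries one hydrogen of its own. Its neighbour C9, the inner alkyne carbon, carries a methylene group, and that methylene leads on to a benzene ring with a fluorine opposite the point of attachment. The two alkyne carbons are therefore not alike: C6 bears a hydrogen, C9 bears a carbon. The other partner is a small ring. That ring has five members: one boron, two oxygens and two carbons. B7 sits between the two ring oxygens and carries one hydrogen, H7.

Written out, the step is `Fc1ccc(C[C:9]#[CH:6])cc1.C1CO[BH:7]O1>>Fc1ccc(C/[CH:9]=[CH:6]/[B:7]2OCCO2)cc1`.

The step drawn here, read from left to right, is a hydroboration of an alkyne by a free monomeric borane, boron and hydrogen adding to one side over four centres.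

Reading the two sides against each other, C6-B7 forms, C9-H7 forms and B7-H7 breaks. So B7 ends up on C6, the end carbon, and H7 ends up on C9, next to the methylene. Both atoms that add to the alkyne, B7 and H7, come from the one borane. On the left of the arrow H7 is bonded to B7; on the right it is bonded to C9. The carbon-fluorine bond and the bonds to the ring oxygens stay as they are in the drawing.

As to the figures, what follows is electronic energy at B3LYP-D3(BJ)/def2-SVP in the gas phase, with each barrier counted from the complex of the two partners, wherever nothing else is named. Likewise, the bond orders are of Wiberg's kind, in the IAO basis.

Where does the transition state lie on the way from alkyne and borane to the product? 43% of the stretch of the path in which the bonds change lies before the transition state. At that place the atoms to look at are B7, C6, C9 and H7: 43% into the stretch of the path in which the bonds change, the electronic energy at B3LYP-D3(BJ)/def2-SVP in the gas phase stands at 38.4 kcal/mol above the complex of the two partners; C6-B7 is 1.74 Å long (bond order 0.56), C9-H7 is 1.71 Å long (0.16), B7-H7 is 1.27 Å long (0.66).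

How high is the barrier? The calculation finds a barrier of 38.4 kcal/mol above the complex of the two partners, in electronic energy at B3LYP-D3(BJ)/def2-SVP in the gas phase, and beside it a barrier of 38.6 kcal/mol above the complex of the two partners, in electronic energy at ωB97M-V/def2-TZVP//B3LYP-D3(BJ)/def2-SVP in the gas phase.

Does this transition state count as early or late? At the transition state the three forming and breaking bonds stand, on average, at 34% of their change in bond order; under 40% counts as early and over 60% as late, so it is early; the per cent of the stretch measures something else, the place on the way. Now set C6-B7 beside C9-H7: at the transition state, C6-B7 is further along than C9-H7.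

Then the atom to look at is H7, in its bonds to B7 and to C9. 76% into the stretch of the path in which the bonds change, the electronic energy at B3LYP-D3(BJ)/def2-SVP in the gas phase stands at 6.5 kcal/mol above the complex of the two partners; C6-B7 is 1.53 Å long (bond order 0.91), C9-H7 is 1.13 Å long (0.79), B7-H7 is 1.69 Å long (0.12).

The path goes on beyond the point at 76% of that stretch: the energy there is still 51.6 kcal/mol above the minimum at the product end of the path. The whole step carries a reaction energy of -45.1 kcal/mol between the minima at the two ends of the path, in electronic energy at B3LYP-D3(BJ)/def2-SVP in the gas phase.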